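`N#Cc1cccc(/[CH:5]=[CH:4]\[CH:2]=[CH:7]/[CH:6]=[CH2:1])c1>>N#Cc1cccc([C@@H:5]2[CH2:1][CH:6]=[CH:7][CH:2]=[CH:4]2)c1`

`CNC(=O)/[CH:5]=[CH:4]\[CH:2]=[CH:7]/[CH:6]=[CH2:1]>>CNC(=O)[C@@H:5]1[CH2:1][CH:6]=[CH:7][CH:2]=[CH:4]1`

Taken from left to right as drawn, the one reaction is a 6 pi electrocyclic ring closure and so is the other.

The 3-cyanophenyl member and the methylcarbamoyl member share one six-carbon chain. On the left-hand side of each it is an open triene, with the atoms C1, C6, C7, C2, C4 and C5 in that sequence, a methylene end at C1, and double bonds C1-C6, C7-C2 and C4-C5. On the right-hand side of each stands a six-membered carbon ring with two double bonds. The new bond is C1-C5, which closes the ring and makes C1 a ring methylene. C1-C6, C7-C2 and C4-C5 each drops to a single bond, while C6-C7 and C2-C4 each rises to a double bond. The one group that is changed stands on C5 on both sides, directly on an atom whose bonds change: C5 is a chain-end alkene carbon on the left and, on the right, the ring carbon bonded to C1 and C4. In the 3-cyanophenyl member, C5 carries a benzene ring, and the cyano group sits further off, at the meta position of that ring. In the methylcarbamoyl member, C5 carries the carbonyl carbon of an amide whose nitrogen bears a methyl group.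

The same structures, those optimised in the gas phase, are used in both media; reaction energies are ranked with their signs, the more negative being the lower, and not ranked at 1.0 kcal/mol or less apart; a reaction energy is, for both members, the difference between the reactant and the product, each at its lowest located minimum, left-hand side subtracted from right-hand side; what is compared throughout is the electronic reaction energy at B3LYP-D3(BJ)/def2-SVP.

The 3-cyanophenyl member has a reaction energy of -13.8 kcal/mol in the gas phase, the methylcarbamoyl member one of -15.2 kcal/mol; the two differ by 1.4 kcal/mol, with the methylcarbamoyl member the lower.

The reaction energies in a conductor-like polarizable continuum model of toluene are -13.4 kcal/mol (the 3-cyanophenyl member) and -14.5 kcal/mol (the methylcarbamoyl member): a difference of 1.1 kcal/mol, and the methylcarbamoyl member lies lower.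

The difference, the methylcarbamoyl member's reaction energy less the 3-cyanophenyl member's, is itself a reaction energy: that of a formal exchange, the methylcarbamoyl member's reaction run forwards and the 3-cyanophenyl member's run backwards.

On going from the gas phase to the conductor-like model of toluene the reaction energy of the 3-cyanophenyl member shifts by +0.4 kcal/mol, the one of the methylcarbamoyl member by +0.7 kcal/mol; with its sign, the difference is -1.4 kcal/mol before and -1.1 kcal/mol after the change, 0.3 kcal/mol apart.

Within the class (108 counted pairs from 88 reactions), signs aside, the median is 0.2 kcal/mol for a reaction energy's shift and 0.1 kcal/mol for a difference's change, and 0.3 kcal/mol bounds the change in eight pairs out of ten; ranking is possible in the gas phase for 81 pairs: in the conductor-like model of toluene the ranking comes out the same in 77, opposite in none, too close to call in 4; this pair is part of that count.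

Looking ahead to the next pair of this class, estimate the difference in the conductor-like model of toluene by the one in the gas phase; eight times out of ten the two lie within 0.3 kcal/mol; the ranking is kept in 77 of 81 ranked pairs; single reaction energies are shifted at least twice as much, 0.2 kcal/mol against 0.1 kcal/mol in the median; agreement between the two settings is counted; the accuracy of the continuum model is a separate matter.

Carried over unchanged, this pair's difference would be off by 0.3 kcal/mol, within the 0.3 kcal/mol allowed; the ranking is the same both times: the methylcarbamoyl member lies lower in the gas phase and in the conductor-like model of toluene.

How often such an estimate holds was counted on some computed cases of the class; for further cases it may hold less often.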